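Given `C[CH2:7][NH:5][CH2:6][CH:3](C)O>>C/[CH:7]=[NH+:5]/[CH2-:6].C[CH2:3]O`, what happens to C3-H7, C3-C6 and C7-H7, and what barrier does this step carry?

Sorted by what happens to the bonds, this step stands with steps that start from one molecule, from two public data sets, recomputed at one level, in which likewise a carbon-hydrogen bond forms, a carbon-carbon bond breaks, a carbon-hydrogen bond breaks and a carbon-nitrogen single bond becomes a double bond. In the steps of one class the same bonds change and the same ones share an atom; the members have at most 10 non-hydrogen atoms.

Let us take the bonds by their labels. C3-C6 breaks, C7-H7 breaks, and C3-H7 forms as a new bond. H7 starts out on C7 and ends on C3. The reactant, `C[CH2:7][NH:5][CH2:6][CH:3](C)O`, is a single open-chain molecule, an amine and an alcohol in one. N5 carries one hydrogen and two carbon groups: an ethyl group, attached through C7, and a methylene carbon, C6. C7 carries a methyl group, H7 and a second hydrogen. C6 is joined to C3, and C3 carries a methyl group, a hydroxyl group and one hydrogen. At the saddle point the reacting atoms C3, C6, N5, C7 and H7 form a ring of five atoms.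

Two molecules come out of the one. Ethanol, `C[CH2:3]O`, holds C3, with the former H7 now as its second hydrogen. In the other product, `[CH2-:6]/[NH+:5]=[CH:7]/C`, C7-N5 rises to a double bond, and C7 now bears one hydrogen beside its methyl group. N5 bears a formal plus charge and C6, a methylene end, bears a formal minus charge, and this product is neutral as a whole.

In this class one molecule passes through the saddle point; level, geometries and harmonic frequencies: B3LYP-D3(BJ)/def2-SVP; an ideal gas, 298.15 K, 1 atm; barriers count from the minimum at the reactant end of the path. A Gibbs free energy of activation adds to the electronic barrier the changes in zero-point energy, thermal enthalpy and, times minus the temperature, entropy. -4.9 kcal/mol: that is the correction of this step, whose barrier is 78.6 kcal/mol in electronic energy and 73.7 kcal/mol in free energy. Among 69 steps of this class the correction runs from -7.3 kcal/mol to -4.1 kcal/mol in four cases of five, with -6.3 kcal/mol as its median; the step told here lies inside that range. An estimate for a further step of the class: its electronic barrier with 6.3 kcal/mol taken off, give or take 2.2 kcal/mol; at least four counted steps in five bear that out. Checked on this step itself: 72.3 kcal/mol from the rule, 73.7 kcal/mol from the calculation, a distance of 1.4 kcal/mol, inside the margin. With the geometries unchanged, a better level, ωB97M-V/def2-TZVP, gives this step an electronic barrier of 86.7 kcal/mol.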